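`COC(=O)[C:6]1=[C:4](c2ccccc2F)[N:10](C)[C:9](=[O:5])[C:8]1=[O:3]`

The reactant ring has five atoms: N10, C9, C8, C6 and C4. N10 carries a methyl group, C9 and C8 are adjacent carbonyl carbons bearing O5 and O3, C6 carries the methyl ester, and a double bond joins C6 to C4. The one group that varies sits on C4: a 2-fluorophenyl ring in `COC(=O)[C:6]1=[C:4](c2ccccc2F)[N:10](C)[C:9](=[O:5])[C:8]1=[O:3]`, a bromine atom in `COC(=O)[C:6]1=[C:4](Br)[N:10](C)[C:9](=[O:5])[C:8]1=[O:3]`. The step extrudes carbon monoxide, with C9 leaving together with O5. N10-C9 and C9-C8 break, N10-C4 rises to a double bond, C6-C4 drops to a single bond, C8-C6 rises to a double bond, and C9-O5 rises to a triple bond. The varied group thus stands on a reacting atom: C4 gains and loses no bond, yet both of its ring bonds change in order. C9, the departing carbon, lies two bonds from C4 by way of N10.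

From the structures, an aryl ring on C4 would be expected to spread the polarization developing there and to conjugate with the forming imine. The forecaster reasoned that the ortho fluorine would twist the ring, and it thought a good part of that overlap would remain. Bromine was expected to offer only weak inductive withdrawal, and its filled p orbitals were thought to oppose the new carbon-nitrogen double bond mildly. The forecaster concluded that the 2-fluorophenyl member would have the lower barrier. The forecaster reasoned that the shared ring and the ester-bearing carbon would drive the extrusion more than the group on C4, and it guessed the gap from that.

What follows is electronic energy at ωB97M-V/def2-TZVP on geometries from B3LYP-D3(BJ)/def2-SVP in the gas phase wherever nothing else is named, with each barrier counted from the reactant at its lowest located minimum. The blind forecast that the 2-fluorophenyl member would have the lower barrier does not hold: the barrier in electronic energy above the reactant at its lowest located minimum at ωB97M-V/def2-TZVP//B3LYP-D3(BJ)/def2-SVP in the gas phase for the 2-fluorophenyl member, 42.7 kcal/mol, is higher than that for the bromo member, 39.6 kcal/mol. As for the size of the gap, the blind forecast of 2.0 kcal/mol for the gap by which the 2-fluorophenyl member would lie below the other, both barriers taken in electronic energy above the reactant at its lowest located minimum at ωB97M-V/def2-TZVP//B3LYP-D3(BJ)/def2-SVP in the gas phase, came out 5.1 kcal/mol too large. From the 2-fluorophenyl member to the bromo member, the barrier in electronic energy above the reactant at its lowest located minimum at ωB97M-V/def2-TZVP//B3LYP-D3(BJ)/def2-SVP in the gas phase of the bromo member lies 3.1 kcal/mol below that of the 2-fluorophenyl member.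

Turning to the transition states, the bond orders are of Wiberg's kind, in the IAO basis, at B3LYP-D3(BJ)/def2-SVP. N10 is bonded to C4, and the bond to ask about then is N10-C9, beside the mean of the two breaking bonds. The two members are about the same in the mean share of their change in bond order that the two breaking bonds have made and the share of its change in bond order that N10-C9 has made, all at the transition state. The remaining breaking bond is C9-C8, on the other side of the departing carbon. The share of its change in bond order that C9-C8 has made at the transition state of the 2-fluorophenyl member, 73%, is larger than that at the transition state of the bromo member, 65%. Across the bonds that change, the evenness of the change appears as a synchronicity, and the synchronicity at the transition state of the 2-fluorophenyl member, 1.00, is larger than that at the transition state of the bromo member, 0.93. Along the path, the transition state is late in both members.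

Where the step ends is a separate question. Each member ends as an open chain, with N10 doubly bonded to C4 and with C8 doubly bonded to both C6 and O3, beside free carbon monoxide. The reaction energy in electronic energy between the separate, relaxed molecules of the two sides at ωB97M-V/def2-TZVP//B3LYP-D3(BJ)/def2-SVP in the gas phase for the bromo member, 23.3 kcal/mol, is lower than that for the 2-fluorophenyl member, 28.4 kcal/mol. The level used for the geometries supplies a second pair of barriers for the two members. The barrier in electronic energy above the reactant at its lowest located minimum at B3LYP-D3(BJ)/def2-SVP in the gas phase for the 2-fluorophenyl member, 45.4 kcal/mol, is higher than that for the bromo member, 41.0 kcal/mol.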